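`Br[C:1]([CH:5]=[CH2:6])=[CH2:9].c1coc([CH:7]=[S:8])n1`

Bromine sits on C1, an inner carbon of the diene chain, directly next to the reacting end C9; the other reacting end, C6, carries hydrogens alone and is bonded to C5, which bears one hydrogen. On the partner, C7 carries one hydrogen and an oxazole ring, attached through the ring carbon between its oxygen and its nitrogen, and S8 has C7 as its sole neighbour. The reaction as drawn is `Br[C:1]([CH:5]=[CH2:6])=[CH2:9].c1coc([CH:7]=[S:8])n1>>Br[C:1]1=[CH:5][CH2:6][C@H:7](c2ncco2)[S:8][CH2:9]1`. The step drawn here, read from left to right, is a hetero-Diels-Alder reaction of a diene with a thiocarbonyl compound. The left side holds two molecules: a bromobutadiene, with double bonds at C1-C9 and C5-C6, and a thioaldehyde, with its double bond at C7-S8. The right side holds one molecule, a six-membered ring of five carbons and one sulfur, in the sequence C1, C5, C6, C7, S8, C9. Two bonds form: C6-C7 and C9-S8. C7-S8 drops to a single bond. C1-C9 drops to a single bond. C6-C5 drops to a single bond. C5-C1 rises to a double bond. In the product, C7 is a stereocentre drawn as one configuration, bearing hydrogen, the oxazole ring, C6 and S8. A reaction energy is the difference between the separate, relaxed molecules of the two sides; one set of geometries, optimised at B3LYP-D3(BJ)/def2-SVP, serves both levels; electronic energies in the gas phase are used throughout. This step's reaction energy reads -40.9 kcal/mol at B3LYP-D3(BJ)/def2-SVP and -44.5 kcal/mol at ωB97M-V/def2-TZVP; the shift is -3.6 kcal/mol. Among the 160 steps counted for this class, the shift has a median of -3.8 kcal/mol, eight of ten from -5.9 kcal/mol to -1.6 kcal/mol; this step is not among those counted; it lies inside that span. As to a further step of the class, the class's rule gives that step's reaction energy at ωB97M-V/def2-TZVP as the one at B3LYP-D3(BJ)/def2-SVP less 3.8 kcal/mol; 2.2 kcal/mol is the margin (how far that span reaches from its median); such a margin covers the move from one level to the other and says nothing of the error left at the second; 2.2 kcal/mol of margin on a median of 3.8 kcal/mol is more than half: what carries to a further step is the direction of the shift more than its size. This step by the rule: -40.9 kcal/mol less 3.8 kcal/mol comes to -44.7 kcal/mol, where ωB97M-V/def2-TZVP gives -44.5 kcal/mol, 0.2 kcal/mol away, inside the margin; the rule aside, 3.6 kcal/mol separates the value at B3LYP-D3(BJ)/def2-SVP from the value at ωB97M-V/def2-TZVP.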